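`C[C@H:7]1[C:5](=O)[O:2]N[C:3]1=O`

Four atoms make up the ring in which the bonds change at the saddle point: O2, C3, C7 and C5. The whole step, with labels, is `C[C@H:7]1[C:5](=O)[O:2]N[C:3]1=O>>C[CH:7]=[C:5]=O.O=[C:3]1N[O:2]1`.

Reading the reactant `C[C@H:7]1[C:5](=O)[O:2]N[C:3]1=O` as drawn: a five-membered ring holds C7, C5, O2, the nitrogen and C3. C7 carries the methyl group and sits between the two carbonyl carbons C5 and C3. O2 links C5 to the nitrogen, and the nitrogen is bonded to C3.

What has to happen to reach `C[CH:7]=[C:5]=O` and `O=[C:3]1N[O:2]1`? C7-C3 breaks and C5-O2 breaks, which cuts the C7-C5 unit out of the ring. C3-O2 forms, so O2, the nitrogen and C3 close up into a three-membered ring that keeps the carbonyl oxygen on C3. C7-C5 rises to a double bond, and the fragment that leaves is the methyl ketene.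

The saddle point and the minima on both sides of it were optimised at B3LYP-D3(BJ)/def2-SVP in the gas phase. The other two levels are single points on those geometries.

Questions to myself: how high is the barrier for this step? How many kcal/mol does it move when the level changes, and in which direction? Does the reaction energy move as well?

Convention for these notes: barriers are counted from the minimum at the reactant end of the path; unless something else is named they are given in electronic energy, in the gas phase, at B3LYP-D3(BJ)/def2-SVP.

Shifts come before the absolute values. Set against B3LYP-D3(BJ)/def2-SVP, M06-2X/def2-TZVP//B3LYP-D3(BJ)/def2-SVP lowers the barrier, counted from the minimum at the reactant end of the path, by 2.9 kcal/mol, both in electronic energy in the gas phase. For the third level, set against B3LYP-D3(BJ)/def2-SVP, ωB97M-V/def2-TZVP//B3LYP-D3(BJ)/def2-SVP lowers the barrier, counted from the minimum at the reactant end of the path, by 2.2 kcal/mol, both in electronic energy in the gas phase.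

Now the barriers themselves, in the same order of levels: the barrier in electronic energy above the minimum at the reactant end of the path in the gas phase, always with the saddle point and the minima on both sides as optimised at B3LYP-D3(BJ)/def2-SVP, comes to 92.2 kcal/mol at B3LYP-D3(BJ)/def2-SVP, 89.4 kcal/mol at M06-2X/def2-TZVP and 90.0 kcal/mol at ωB97M-V/def2-TZVP.

The reaction energies get their own paragraph. The geometry's own level yields a reaction energy of 63.0 kcal/mol in electronic energy between the minima at the two ends of the path at B3LYP-D3(BJ)/def2-SVP in the gas phase. Next in line stands a reaction energy of 59.7 kcal/mol in electronic energy between the minima at the two ends of the path at M06-2X/def2-TZVP//B3LYP-D3(BJ)/def2-SVP in the gas phase. The third single point comes out as a reaction energy of 60.8 kcal/mol in electronic energy between the minima at the two ends of the path at ωB97M-V/def2-TZVP//B3LYP-D3(BJ)/def2-SVP in the gas phase.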